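`CCC(=O)/[CH:3]=[S+:5]/[O-:4].FC(F)(F)[C:1]#[CH:7]`

Groups first. C3 carries one hydrogen and a carbonyl group, and that carbonyl group ends in an ethyl group. C3 is double-bonded to S5. S5 holds O4, with a formal plus on S5 and a formal minus on O4. That is one partner. The other is small. C1 carries the trifluoromethyl group, C7 carries one hydrogen, and C1-C7 is a triple bond. I put the step down as drawn: `CCC(=O)/[CH:3]=[S+:5]/[O-:4].FC(F)(F)[C:1]#[CH:7]>>CCC(=O)[C@H:3]1[S:5][O:4][CH:7]=[C:1]1C(F)(F)F`.

As drawn, from left to right, this step is a 1,3-dipolar cycloaddition of a sulfine (a thiocarbonyl oxide) to an alkyne. This sulfine has two forms, and this step starts from the one with the larger group on carbon across from the oxygen; its barrier and reaction energy count from that form alone.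

Now the bonds as drawn. C3-C1 forms. O4-C7 forms. I commit to that connectivity: the carbon with the carbonyl group joins the carbon with the trifluoromethyl group, and O4 joins the carbon with the hydrogen. C3-S5 drops to a single bond. C1-C7 drops to a double bond. The product ring holds five atoms, running C3, C1, C7, O4, S5 and back to C3. Both formal charges are gone from the drawing. The carbonyl group stays on C3, outside the ring, and the trifluoromethyl group stays on C1. C3 also becomes a drawn stereocentre.

That is what the drawing gives me. The rest needs numbers. For the energies, the level is B3LYP-D3(BJ)/def2-SVP in the gas phase, the energies are given in electronic energy and a barrier is counted from the complex of the two partners, unless something else is named. For the bonds, the charges are IAO charges and the bond orders are of Wiberg's kind, in the IAO basis.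

I fix my eyes on C3-C1 and O4-C7 at the top of the climb. Where does the transition state lie? Once 39% of the stretch of the path in which the bonds change lies behind, the electronic energy at B3LYP-D3(BJ)/def2-SVP in the gas phase has come to 15.9 kcal/mol above the complex of the two partners; C3-C1 measures 2.32 Å (bond order 0.29), O4-C7 measures 2.02 Å (0.36).

How high is the barrier, then? The calculation gives a barrier that comes to 15.9 kcal/mol above the complex of the two partners, in electronic energy at B3LYP-D3(BJ)/def2-SVP in the gas phase. Beside it stands a barrier that comes to 23.6 kcal/mol above the complex of the two partners, in electronic energy at ωB97M-V/def2-TZVP//B3LYP-D3(BJ)/def2-SVP in the gas phase.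

How far have the two forming bonds got at that point? The two forming bonds have made 30% of their change in bond order at the transition state, on average: by that measure (under 40% early, over 60% late) it is early; where it lies on the way, in per cent of the stretch, is another measure. The path has a single stage.

I go on along the path and read C3-C1 and O4-C7 once more. Once 97% of the stretch of the path in which the bonds change lies behind, the electronic energy at B3LYP-D3(BJ)/def2-SVP in the gas phase has come to 40.2 kcal/mol below the complex of the two partners; C3-C1 measures 1.68 Å (bond order 0.92), O4-C7 measures 1.38 Å (1.08).

From the point at 97% of that stretch the energy has 21.3 kcal/mol yet to fall to the minimum at the product end of the path. The whole step comes with a reaction energy that comes to -61.5 kcal/mol between the minima at the two ends of the path, in electronic energy at B3LYP-D3(BJ)/def2-SVP in the gas phase. Oxidised sulfur needs a larger basis than def2-SVP. This step's reaction energy is better taken from ωB97M-V/def2-TZVP, which on the same geometries gives -53.0 kcal/mol.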